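At what point of its path does the saddle point of the step `CC[C:6](C)=[N+:2]=[N-:1].C[C:5]#[CH:8]>>CC[C@@:6]1(C)[N:2]=[N:1][C:5](C)=[CH:8]1` lie, and where does that point stand among the steps of its class?

At the saddle point the reacting atoms form a ring of five atoms: C6, N2, N1, C5 and C8. As drawn, from left to right, this step is a 1,3-dipolar cycloaddition of a diazo compound to an alkyne.

The diazo compound is `CC[C:6](C)=[N+:2]=[N-:1]`. Its reacting chain runs from C6 through N2 to N1, with C6 double-bonded to N2 and N2 double-bonded to N1. As drawn, N2 carries the formal positive charge and N1 the formal negative charge. C6 bears a methyl group and an ethyl group and has no hydrogen, while N2 and N1 bear no substituent at all. The alkyne is `[CH:8]#[C:5]C`, propyne, whose triple bond joins C5 and C8. C5 bears a methyl group and C8 bears a single hydrogen, making this a terminal alkyne.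

Two new bonds form in this step, and each joins an end of the diazo chain to an end of the alkyne. C6-C8 forms between the carbon with the methyl and ethyl groups and the alkyne carbon with the hydrogen. N1-C5 forms between the terminal nitrogen and the alkyne carbon with the methyl group. C6-N2 drops to a single bond. C8-C5 is a triple bond in the alkyne and a double bond in the product. As drawn, no bond breaks in this step.

The product is `CC[C@:6]1(C)[CH:8]=[C:5](C)[N:1]=[N:2]1`, a neutral five-membered ring of three carbons and two nitrogens, with no formal charges left. In this ring C6 has four single bonds, to its methyl group, its ethyl group, N2 and C8, and these four different neighbours make it a stereocentre. N2 and N1 stand side by side in the ring, and N2-N1 is drawn as a double bond. The methyl group of the alkyne now sits on C5, next to N1, and the hydrogen sits on C8, next to C6.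

Energies are electronic, at B3LYP-D3(BJ)/def2-SVP in the gas phase, counted from the complex of the two partners; how far a bond has come means the share made of its change in Wiberg bond order between the path's two ends. The step has a barrier of 15.2 kcal/mol and a reaction energy of -50.7 kcal/mol. At the saddle point C6-C8 measures 2.23 Å (bond order 0.29) and N1-C5 measures 2.39 Å (bond order 0.22). At the saddle point the two forming bonds have come 25% of their way on the mean; its class, 233 steps computed alike, has a median of 27%, with eight of ten from 23% to 30%: this step lies inside that span. These steps split at their median reaction energy, -44.0 kcal/mol: the more downhill half has its saddle points at a median of 25%, the other half at 28%: in this class the bonds have come less far at the saddle points of the more downhill steps; this step is of the more downhill half. Its class beside two others computed alike, in the order of their median reaction energies; each gives that median and the median of how far the bonds have come at the saddle points: this step's class, 233 steps: -44.0 kcal/mol, 27%; a transfer of two hydrogens from formic acid to an imine, drawn as one step, 37 steps: -17.3 kcal/mol, 50%; a loss of dinitrogen from a 2,5-disubstituted tetrazole to a nitrile imine, 74 steps: +20.4 kcal/mol, 68%. On a next step of this step's class allow for 4 points to either side of the class's median: eight of ten or more of its steps lie within that; less far the more downhill that next step is.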